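`C[Si](C)(C)[C:3]1=[CH:6][C:1](=O)[C@@H:2]1F`

C1-C2 has to break; that is the one bond we lose outright, and no bond forms between atoms that were apart. Let us put the reaction as drawn on the board: `C[Si](C)(C)[C:3]1=[CH:6][C:1](=O)[C@@H:2]1F>>C[Si](C)(C)/[C:3]([CH:6]=[C:1]=O)=[CH:2]/F`.

We read the left side slowly. The ring has four atoms: C1, C2, C3 and C6. C1 carries the carbonyl oxygen, C2 carries the fluorine and a hydrogen, C3 carries the trimethylsilyl group, and C6 carries a hydrogen. The drawing has a double bond between C3 and C6, and the other three ring bonds are single.

Now the right side. The ring is gone: C1 and C2 are no longer joined, and what we have is an open chain running C2, C3, C6, C1, with the oxygen on C1 at its end. Three bonds remain for our bookkeeping. C1-C6 rises to a double bond, and C1 now has double bonds on both sides, one to the oxygen and one to C6. C3-C2 rises to a double bond. C6-C3 drops to a single bond. Look at C3 for a moment: it keeps its trimethylsilyl group, and its double-bond partner changes from C6 to C2. C2 keeps its fluorine and its hydrogen, and C6 keeps its hydrogen.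

As drawn, from left to right, this step is an electrocyclic ring opening of a cyclobutenone to a vinylketene.

So the structures give us the list of bonds, and they leave the energies open. How high is the climb from the ring to the open chain? Where along the stretch of changing bonds does the transition state lie? Is there an intermediate on the way? And where does the open chain end up in energy relative to the ring?

We need two conventions on the board before we go on. What follows is electronic energy at B3LYP-D3(BJ)/def2-SVP in the gas phase wherever nothing else is named, with each barrier counted from the minimum at the reactant end of the path. The bond orders are of Wiberg's kind, in the IAO basis.

We take the path from the reactant end, and the bond to watch is C1-C2, the one that has to break. Where does the transition state lie? The transition state comes at 55% of the stretch of the path in which the bonds change, and judged by how far the bond changes have come, the transition state is central. Now we look at the distance between C1 and C2 at that saddle point, and at the bond order that connects them there: at 55% of the stretch of the path in which the bonds change the electronic energy at B3LYP-D3(BJ)/def2-SVP in the gas phase is 35.8 kcal/mol above the minimum at the reactant end of the path, with C1-C2 at 2.11 Å (bond order 0.41).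

That saddle point is the top of the climb, and for the step the calculation gives a 35.8 kcal/mol barrier in electronic energy above the minimum at the reactant end of the path at B3LYP-D3(BJ)/def2-SVP in the gas phase, with a 38.9 kcal/mol barrier in electronic energy above the minimum at the reactant end of the path at ωB97M-V/def2-TZVP//B3LYP-D3(BJ)/def2-SVP in the gas phase beside it.

Is there an intermediate between the ring and the open chain? The path has a single stage.

Past the saddle point we stay with the same pair of atoms, and we ask what is left of the connection between C1 and C2: at 95% of the stretch of the path in which the bonds change the electronic energy at B3LYP-D3(BJ)/def2-SVP in the gas phase is 22.2 kcal/mol above the minimum at the reactant end of the path, with C1-C2 at 2.44 Å (bond order 0.11).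

At 95% of that stretch the path is not yet at its end: the energy there lies 29.2 kcal/mol above the minimum at the product end of the path. For the step as drawn we have a reaction energy in electronic energy between the minima at the two ends of the path at B3LYP-D3(BJ)/def2-SVP in the gas phase that comes to -7.0 kcal/mol.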